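Two bonds carry this step, `C=C(c1ccncc1)/[CH:4]=[CH:5]\[CH:7]=[CH:6]/[CH3:2]>>C=C(c1ccncc1)[CH2:4]/[CH:5]=[CH:7]\[CH:6]=[CH2:2]`: H2-C2 breaks and H2-C4 forms. The step drawn here, read from left to right, is a [1,5]-sigmatropic hydrogen shift. Reading along the chain, we see that C2 starts as a methyl carbon and ends as a methylene end, while C4 carries one hydrogen on the left of the arrow and two on the right. The drawn double bonds change places too: C2-C6 rises to a double bond, C7-C5 rises to a double bond, C6-C7 drops to a single bond and C5-C4 drops to a single bond. The carbon on C4 that bears the pyridine ring and the methylene group keeps both on each side of the arrow.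

We have the saddle point and the minima on both sides optimised at B3LYP-D3(BJ)/def2-SVP, and every other level is a single point on those geometries. Two questions now stand on the board. How high is the saddle point above the reactant? And how far does that number differ from level to level?

Unless something else is named, an energy here is an electronic energy at B3LYP-D3(BJ)/def2-SVP in the gas phase and a barrier is counted from the reactant at its lowest located minimum. For the saddle point, the calculation finds a barrier of 37.7 kcal/mol above the reactant at its lowest located minimum, in electronic energy at B3LYP-D3(BJ)/def2-SVP in the gas phase. What separates the two ends of the step? Here we write down a 4.4 kcal/mol reaction energy between the reactant and the product, each at its lowest located minimum, in electronic energy at B3LYP-D3(BJ)/def2-SVP in the gas phase.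

Now the other levels, one functional after another, and for each we ask which way the shift runs and by how much. Our next entry is a barrier of 41.1 kcal/mol above the reactant at its lowest located minimum, in electronic energy at B3LYP/6-31G(d)//B3LYP-D3(BJ)/def2-SVP in the gas phase. In electronic energy in the gas phase, the change from B3LYP-D3(BJ)/def2-SVP to B3LYP/6-31G(d)//B3LYP-D3(BJ)/def2-SVP raises the barrier, counted from the reactant at its lowest located minimum, by 3.4 kcal/mol. Beside it stands a 4.8 kcal/mol reaction energy between the reactant and the product, each at its lowest located minimum, in electronic energy at B3LYP/6-31G(d)//B3LYP-D3(BJ)/def2-SVP in the gas phase.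

Another basis set brings a barrier of 39.1 kcal/mol above the reactant at its lowest located minimum, in electronic energy at B3LYP-D3(BJ)/def2-TZVP//B3LYP-D3(BJ)/def2-SVP in the gas phase. In electronic energy in the gas phase, the change from B3LYP-D3(BJ)/def2-SVP to B3LYP-D3(BJ)/def2-TZVP//B3LYP-D3(BJ)/def2-SVP raises the barrier, counted from the reactant at its lowest located minimum, by 1.4 kcal/mol. For the two ends of the step we note a 4.1 kcal/mol reaction energy between the reactant and the product, each at its lowest located minimum, in electronic energy at B3LYP-D3(BJ)/def2-TZVP//B3LYP-D3(BJ)/def2-SVP in the gas phase.

Now another functional, and the board gets a barrier of 36.6 kcal/mol above the reactant at its lowest located minimum, in electronic energy at PBE0-D3(BJ)/def2-TZVP//B3LYP-D3(BJ)/def2-SVP in the gas phase. In electronic energy in the gas phase, the change from B3LYP-D3(BJ)/def2-SVP to PBE0-D3(BJ)/def2-TZVP//B3LYP-D3(BJ)/def2-SVP lowers the barrier, counted from the reactant at its lowest located minimum, by 1.1 kcal/mol. Next to that entry we put a 4.1 kcal/mol reaction energy between the reactant and the product, each at its lowest located minimum, in electronic energy at PBE0-D3(BJ)/def2-TZVP//B3LYP-D3(BJ)/def2-SVP in the gas phase.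

The remaining functional adds a barrier of 40.1 kcal/mol above the reactant at its lowest located minimum, in electronic energy at ωB97X-D/def2-TZVP//B3LYP-D3(BJ)/def2-SVP in the gas phase. In electronic energy in the gas phase, the change from B3LYP-D3(BJ)/def2-SVP to ωB97X-D/def2-TZVP//B3LYP-D3(BJ)/def2-SVP raises the barrier, counted from the reactant at its lowest located minimum, by 2.4 kcal/mol. The closing entry on the board is a 2.8 kcal/mol reaction energy between the reactant and the product, each at its lowest located minimum, in electronic energy at ωB97X-D/def2-TZVP//B3LYP-D3(BJ)/def2-SVP in the gas phase.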